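Bonds to make in `Cl/[CH:8]=[CH:7]\[CH:3]=[CH2:5].NC(=O)[CH:6]=[CH2:2]>>NC(=O)[C@@H:6]1[CH2:5][CH:3]=[CH:7][C@@H:8](Cl)[CH2:2]1`: C5-C6 and C8-C2 form, two new carbon-carbon bonds, and nothing has to break outright. The diene is an open chain of four carbons, running C5, C3, C7, C8, with its double bonds at C5-C3 and C7-C8. C5 is a methylene end with no group on it. C8, the other end, carries the chlorine, and as drawn the chlorine stands on the same side of the C7-C8 double bond as C3. The dienophile is acrylamide: C2 is its methylene end, and C6 carries the carbamoyl group, whose nitrogen bears only hydrogens. Inside the chain, C5-C3 and C7-C8 each drop to a single bond, C3-C7 rises to a double bond, and C6-C2 drops to a single bond. The product has a new ring of six atoms. In it, C6 bears the carbamoyl group, C8 bears the chlorine, and C5 and C2 are now ring methylenes, with C2 standing between the two substituted carbons. The path taken is endo, with the carbamoyl group as the reference group, and s-cis at its carbonyl.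

For this reaction's class there is a card (the numbers of one class's reactions, counted together), made from 31 reactions that we computed ourselves; as drawn, each is a Diels-Alder reaction; without exception they pair a 1-substituted open-chain diene with a monosubstituted alkene; of each the card counts the path that puts the dienophile's carbonyl, cyano or nitro group on its double bond endo (under the diene, towards its two inner carbons) and places the carbon that bears it 1,3 to the diene's substituted carbon on the new ring. All energies here are electronic, at ωB97M-V/def2-TZVP//B3LYP-D3(BJ)/def2-SVP in the gas phase, and a barrier is measured from the separated molecules. Eight of ten barriers of the card lie between 14.6 kcal/mol and 22.4 kcal/mol; the median is 18.5 kcal/mol. Tried on its own members, each left out in turn, the median of the others misses the calculated barrier by 3.6 kcal/mol on the mean; 10% of these estimates lie within two kcal/mol. Left out in its turn, this reaction is given 17.6 kcal/mol. For this reaction the calculation gives a barrier of 22.9 kcal/mol. That lies over the upper end of the span of the card's middle eight tenths. The estimate stands 5.3 kcal/mol too low, which is larger than the 3.6 kcal/mol that the card errs by on the mean. The card tells the two forming bonds by their length: in each of its reactions the shorter one and the longer one; at the saddle point, the shorter forming bond (C8-C2 here) spans 2.06 Å to 2.15 Å over the card's middle eight tenths, is estimated at 2.11 Å and calculated at 2.14 Å; the longer forming bond (C5-C6 here) spans 2.33 Å to 2.52 Å over the card's middle eight tenths, is estimated at 2.42 Å and calculated at 2.40 Å.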